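What does swapping one ethyl group for an acetyl group on a thiol do to its addition across a carbonyl oxide?

Start with the ethyl member, drawn with its labels: `C1C[C:7](=[O+:4][O-:8])C1.CCC(C)(C)[SH:6]>>CCC(C)(C)[S:6][C:7]1([O:4][OH:8])CCC1`. The partner's ring has four carbons. In the oxide `C1C[C:7](=[O+:4][O-:8])C1`, C7 is double-bonded to O4, which carries the positive charge, and O8 on O4 carries the negative one. Reading across the arrow, C7-S6 forms, S6-H6 breaks, O8-H6 forms, and C7-O4 drops to a single bond. In the product `CCC(C)(C)[S:6][C:7]1([O:4][OH:8])CCC1`, C7 holds both S6 and O4, and O8 holds the former H6.

The acetyl member differs in one place: its thiol is `CC(=O)C(C)(C)[SH:6]`. The sulfur sits on a tertiary carbon with two methyl groups, and the varied group is the third substituent on that carbon. S6 gains and loses a bond. The tertiary carbon is next to S6. The varied group therefore sits further off, on no reacting atom and next to none.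

Open questions for later: Does the barrier move, and which way? Which distances at the transition state differ between the members? Does the step end at a different energy?

For the energies, a note to self: what follows is electronic energy at ωB97M-V/def2-TZVP on geometries from B3LYP-D3(BJ)/def2-SVP in the gas phase, with each barrier counted from the separated molecules, wherever nothing else is named. Between the two thiols, from the acetyl member to the ethyl member the barrier in electronic energy above the separated molecules at ωB97M-V/def2-TZVP//B3LYP-D3(BJ)/def2-SVP in the gas phase goes up by 2.6 kcal/mol, from -8.4 kcal/mol to -5.8 kcal/mol.

Now each transition state, with the ethyl member and the acetyl member side by side. S6 is the reacting atom attached to the tertiary carbon. The bond to ask about at the start is C7-S6, the new bond at S6. C7-S6 at the transition state of the acetyl member, 2.70 Å, is longer than that bond at the transition state of the ethyl member, 2.66 Å. And the bond that S6 is losing? The optimised structures have S6-H6 measuring 1.45 Å at the transition state of the ethyl member and S6-H6 measuring 1.48 Å at the transition state of the acetyl member. Then comes O8-H6, where the hydrogen arrives: O8-H6 at the transition state of the acetyl member, 1.49 Å, is shorter than that bond at the transition state of the ethyl member, 1.57 Å.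

Lengths are one measure, and bond orders are another. The bond orders are of Wiberg's kind, in the IAO basis, at B3LYP-D3(BJ)/def2-SVP. How far along is each member, and how evenly do its bonds change? The transition state is early in both members. The two members are about the same in the mean share of their change in bond order that the three forming and breaking bonds have made and the synchronicity, all at the transition state. Bond by bond, O8-H6 and S6-H6 are about equally far along at the transition state of the ethyl member. At the transition state of the acetyl member, O8-H6 and S6-H6 are about equally far along, and at the transition state of the acetyl member, S6-H6 and C7-S6 are about equally far along.

Where does the step end? For the whole step, the reaction energy in electronic energy between the separate, relaxed molecules of the two sides at ωB97M-V/def2-TZVP//B3LYP-D3(BJ)/def2-SVP in the gas phase for the acetyl member, -48.2 kcal/mol, and that for the ethyl member, -47.6 kcal/mol, are about the same.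

Beside the barriers above stand two more: the barrier in electronic energy above the separated molecules at B3LYP-D3(BJ)/def2-SVP in the gas phase for the acetyl member, -14.4 kcal/mol, is lower than that for the ethyl member, -11.6 kcal/mol.

Does the barrier go along with the O8-H6 distance at the transition state?

In this pair the lower barrier in electronic energy above the separated molecules at ωB97M-V/def2-TZVP//B3LYP-D3(BJ)/def2-SVP in the gas phase goes with the shorter O8-H6 distance at the transition state.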